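Take the step as drawn, `c1cccc(c1)-c1c2ccc(O[CH2:6][C@@H:5]([O:1][C:7](=[O:8])C)CN(CC)CC)cc2oc(c1)=O>>c12c(ccc(O/[CH:6]=[CH:5]\CN(CC)CC)c2)c(cc(=O)o1)-c1ccccc1.C[C:7](=[O:1])[OH:8]`, and ask which groups sit on the reacting atoms. C5 bears O1 of the acetate group and a methylene group that carries the diethylamino nitrogen. C6, its neighbour, bears H6 and the aryloxy oxygen, which ties it to the fused ring system. O8 is the carbonyl oxygen on C7 of the same acetate group. The reaction is a loss of acetic acid from an acetate.

Which bonds have to change? C5-O1 breaks and C6-H6 breaks, while O8-H6 forms. Then C5-C6 becomes double, O1-C7 turns into a double bond, and C7-O8 becomes a single bond.

What should you expect from these structures? The forecaster judged that a secondary centre at C5 should help. The forecaster thought the aryloxy group would make H6 more acidic. It reasoned that this should favour the proton transfer. It argued that inductive withdrawal by that group and the amine nitrogen should disfavour positive charge at C5. The forecaster concluded that these effects would roughly cancel or slightly raise the barrier. The forecaster expected C5-O1 to be strongly stretched at the transition state. It reasoned that a more acidic H6 should mean substantial transfer from C6.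

Now look at the two bonds that break: you see a C5-O1 distance of 1.44 Å in the path's first minimum and a C6-H6 distance of 1.09 Å at the reactant end. And at the transition state? The optimised structure has O8-H6 measuring 1.36 Å and C5-O1 at 2.12 Å and C6-H6 at 1.29 Å in the transition state. Compare an O8-H6 distance of 0.98 Å at the end of the path. On the carbon-oxygen bond, the blind guess of 2.12 Å for C5-O1 at the transition state turned out right to the printed digit. The guess of 1.30 Å for C6-H6 proved 0.01 Å too long.

Next, the bonds themselves: GFN2-xTB supplied the bond orders, of Wiberg's kind. For the bonds that break and form, you find C5-O1 with a bond order of 0.25 at the saddle point, C6-H6 with a bond order of 0.48 and O8-H6 with a bond order of 0.33. Around C7 you see C7-O8 with a bond order of 1.42 and O1-C7 with a bond order of 1.48, and between the two carbons you see C5-C6 with a bond order of 1.36.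

How high is the climb? For the energies, barriers count from the reactant-side minimum, in gas-phase electronic energy. Both geometries and energies rest on OrbMol v2, which is a neural network potential. The potential was built to copy ωB97M-V/def2-TZVPD. A small network taught on like steps at the potential's target DFT level adjusted the electronic energies and left the geometries unchanged. The calculation gives a 55.8 kcal/mol barrier. The blind guess of 48.0 kcal/mol for the barrier turned out 7.8 kcal/mol too low. And where does the step finish? The computed step closes on a 13.6 kcal/mol reaction energy between the path's two minima, with the products still together as one complex. The barrier is that of one initial conformer. Zero-point energy is missing from the electronic energies, while a hydrogen moves in this step.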